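`CC(=O)N(N)[CH:5](N)[OH:1]`

The bonds to be made and broken, H1-H5, C5-H5, O1-H1 and C5-O1, are named from the carbon and oxygen labels in the reaction `CC(=O)N(N)[CH:5](N)[OH:1]>>CC(=O)N(N)[C:5](N)=[O:1].[H][H]`, each hydrogen taking the number of the atom on which it starts. A hydrogen-hydrogen bond forms, a carbon-hydrogen bond breaks, a hydrogen-oxygen bond breaks and a carbon-oxygen single bond becomes a double bond: this step and the other members of its class, steps that start from one molecule, taken from two public data sets and computed anew, share this pattern of bonds. For the class it counts which bonds change and which of them share an atom, nothing else in the molecule; no member has more than 9 non-hydrogen atoms. The reactant `CC(=O)N(N)[CH:5](N)[OH:1]` is a single open-chain molecule, and its reacting centre is C5, a saturated carbon with four neighbours: H5, the hydroxyl oxygen O1, a terminal amino group and a second nitrogen. That second nitrogen bears, besides C5, an acetyl group and an amino group of its own, so the chain holds a nitrogen-nitrogen bond. O1 is bonded to C5 and H1 alone. H5 and H1 stand on neighbouring atoms, so both hydrogens leave from the two ends of the single bond C5-O1. H5 departs from C5, H1 departs from O1, and the two are joined to each other as molecular hydrogen, `[H][H]`. At the saddle point the reacting atoms C5, H5, H1 and O1 form a ring of four atoms. What is new in the second product, `CC(=O)N(N)[C:5](N)=[O:1]`, is a carbonyl group: C5 is doubly bonded to O1, which bears no hydrogen, and its other two neighbours are the two nitrogens. Barriers from the minimum at the reactant end of the path, in electronic energy, in the gas phase, on geometries optimised at B3LYP-D3(BJ)/def2-SVP. -2.3 kcal/mol: by so much this step's barrier moves from M06-2X/def2-TZVP, 64.1 kcal/mol, to ωB97M-V/def2-TZVP, 61.8 kcal/mol. Over 106 steps of the class, computed alike, that change has a median of -1.8 kcal/mol; its middle eight tenths run from -2.7 kcal/mol to -1.4 kcal/mol: this step lies inside that span. For a next step computed alike expect the barrier at ωB97M-V/def2-TZVP within 0.9 kcal/mol of its barrier at M06-2X/def2-TZVP plus the class's median: it held in eight of ten or more of these steps. Taken as it is, this step's barrier at M06-2X/def2-TZVP misses the one at ωB97M-V/def2-TZVP by 2.3 kcal/mol; the class's median added gives a sum of 62.3 kcal/mol, 0.5 kcal/mol away: within the allowance. This step is one of the 106 steps counted.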